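`Fc1ccccc1[C:1]#[N+:7][S-:9].O=C[CH:2]=[CH2:5]`

On the left, C1 carries a benzene ring with a fluorine on the ring carbon next to the point of attachment, and C1 is triply bonded to N7, which bears a formal positive charge. N7 is joined to S9, which bears a formal negative charge and has no other neighbour. In the second molecule the formyl group sits on C2, and C5 is a methylene end. The reaction as drawn is `Fc1ccccc1[C:1]#[N+:7][S-:9].O=C[CH:2]=[CH2:5]>>O=C[C@H:2]1[S:9][N:7]=[C:1](c2ccccc2F)[CH2:5]1`. The step drawn here, read from left to right, is a 1,3-dipolar cycloaddition of a nitrile sulfide to an alkene.

Two bonds must form: C1-C5 joins the carbon bearing the aromatic ring to the methylene end, and S9-C2 joins sulfur to the carbon bearing the formyl group. C5-C2 drops to a single bond, and C1-N7, a triple bond on the left, stands as a double bond on the right. A five-membered ring of S9, N7, C1, C5 and C2 closes, so the formyl group ends on a ring carbon bonded to sulfur, and the aromatic ring ends on the ring carbon bonded to nitrogen.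

The saddle point of this step, with the formyl group s-cis to the reacting C5-C2 double bond, and the minima on both sides were optimised at B3LYP-D3(BJ)/def2-SVP; every other level here is a single point on those geometries. How high is the saddle point, and how far does that number differ from level to level? What of the reaction energy? Barriers are counted from the separated molecules; unless something else is named they are given in electronic energy, in the gas phase, at B3LYP-D3(BJ)/def2-SVP.

The step has a barrier in electronic energy above the separated molecules at B3LYP-D3(BJ)/def2-SVP in the gas phase that comes to 0.7 kcal/mol. Another starting point is the complex that the two partners form, and from there the calculation yields a barrier in electronic energy above the complex of the two partners at B3LYP-D3(BJ)/def2-SVP in the gas phase that comes to 10.5 kcal/mol. Counted from the complex of the two partners the barrier in electronic energy at B3LYP-D3(BJ)/def2-SVP in the gas phase is 9.8 kcal/mol higher than counted from the separated molecules. Keep basis-set superposition in mind: with a double-zeta basis, partners that sit close use each other's basis functions, so the complex and the saddle point both come out a few kcal/mol too low relative to the separated molecules. For the step as a whole the calculation yields a reaction energy in electronic energy between the separate, relaxed molecules of the two sides at B3LYP-D3(BJ)/def2-SVP in the gas phase that comes to -43.7 kcal/mol.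

Next comes M06-2X/def2-TZVP, as a single point on those geometries. The saddle point carries a barrier in electronic energy above the separated molecules at M06-2X/def2-TZVP//B3LYP-D3(BJ)/def2-SVP in the gas phase that comes to 6.9 kcal/mol. Set against B3LYP-D3(BJ)/def2-SVP, M06-2X/def2-TZVP//B3LYP-D3(BJ)/def2-SVP raises the barrier, counted from the separated molecules, by 6.2 kcal/mol, both in electronic energy in the gas phase. The two sides of the step are separated by a reaction energy in electronic energy between the separate, relaxed molecules of the two sides at M06-2X/def2-TZVP//B3LYP-D3(BJ)/def2-SVP in the gas phase that comes to -45.7 kcal/mol.

Then comes ωB97X-D/def2-TZVP, again as a single point on those geometries. The saddle point carries a barrier in electronic energy above the separated molecules at ωB97X-D/def2-TZVP//B3LYP-D3(BJ)/def2-SVP in the gas phase that comes to 7.7 kcal/mol. Set against B3LYP-D3(BJ)/def2-SVP, ωB97X-D/def2-TZVP//B3LYP-D3(BJ)/def2-SVP raises the barrier, counted from the separated molecules, by 7.0 kcal/mol, both in electronic energy in the gas phase. The two sides of the step are separated by a reaction energy in electronic energy between the separate, relaxed molecules of the two sides at ωB97X-D/def2-TZVP//B3LYP-D3(BJ)/def2-SVP in the gas phase that comes to -47.1 kcal/mol.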